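Trust nothing yet but the drawing, and start from that: `C1C[C:6](=[CH2:7])[C:9](=[CH2:8])C1.C[C:4]#[C:1]C#N>>C[C:4]1=[C:1](C#N)[CH2:8][C:9]2=[C:6](CCC2)[CH2:7]1`. C4 carries a methyl group and C1 carries a cyano group, and these two carbons share a triple bond. In the other molecule, C7 and C8 are methylene ends, attached to C6 and C9, which are neighbours in a five-membered carbon ring.

Which bonds have to change? Two new bonds form, C7-C4 and C8-C1, and the product holds a six-membered ring fused to the five-membered one. C6-C9 rises to a double bond, while C7-C6 and C9-C8 each drop to a single bond. C4-C1 is drawn triple on the left and double on the right. As drawn, from left to right, this step is a Diels-Alder reaction with an alkyne as the dienophile.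

At the saddle point the reacting atoms form a ring of six atoms. That saddle point and the minima on both sides were optimised at B3LYP-D3(BJ)/def2-SVP in the gas phase, and every other level here is a single point on those structures. A sceptic now has to ask three things. How high is the barrier at the level of the optimisation? What share of that figure belongs to the dispersion term? What do a second basis set and a second method give?

Here the level is B3LYP-D3(BJ)/def2-SVP in the gas phase, energies are told in electronic energy and a barrier is measured from the separated molecules, save where something else is named. The climb to the saddle point comes out as a barrier of 13.4 kcal/mol at B3LYP-D3(BJ)/def2-SVP in the gas phase, in electronic energy, above the separated molecules. For the whole step, the calculation has a reaction energy of -66.8 kcal/mol at B3LYP-D3(BJ)/def2-SVP in the gas phase, in electronic energy, between the separate, relaxed molecules of the two sides.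

Now the dispersion term, taken on its own. At B3LYP-D3(BJ)/def2-SVP, in electronic energy, the D3(BJ) dispersion term lowers the barrier, counted from the separated molecules, by 8.7 kcal/mol. The level stripped of that term has a barrier of 22.1 kcal/mol at B3LYP/def2-SVP//B3LYP-D3(BJ)/def2-SVP in the gas phase, in electronic energy, above the separated molecules. The whole step at this stripped level stands at a reaction energy of -59.2 kcal/mol at B3LYP/def2-SVP//B3LYP-D3(BJ)/def2-SVP in the gas phase, in electronic energy, between the separate, relaxed molecules of the two sides.

What happens when the basis set is exchanged? The single points with the second basis set bring a barrier of 15.4 kcal/mol at B3LYP-D3(BJ)/def2-TZVP//B3LYP-D3(BJ)/def2-SVP in the gas phase, in electronic energy, above the separated molecules. Across the whole step they bring a reaction energy of -60.7 kcal/mol at B3LYP-D3(BJ)/def2-TZVP//B3LYP-D3(BJ)/def2-SVP in the gas phase, in electronic energy, between the separate, relaxed molecules of the two sides. In electronic energy in the gas phase, the change from B3LYP-D3(BJ)/def2-SVP to B3LYP-D3(BJ)/def2-TZVP//B3LYP-D3(BJ)/def2-SVP raises the barrier, counted from the separated molecules, by 2.0 kcal/mol.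

One question remains open, the second method on the original basis set. Its single points come to a barrier of 18.0 kcal/mol at ωB97X-D/def2-SVP//B3LYP-D3(BJ)/def2-SVP in the gas phase, in electronic energy, above the separated molecules. For the whole step they come to a reaction energy of -73.8 kcal/mol at ωB97X-D/def2-SVP//B3LYP-D3(BJ)/def2-SVP in the gas phase, in electronic energy, between the separate, relaxed molecules of the two sides. In electronic energy in the gas phase, the change from B3LYP-D3(BJ)/def2-SVP to ωB97X-D/def2-SVP//B3LYP-D3(BJ)/def2-SVP raises the barrier, counted from the separated molecules, by 4.6 kcal/mol.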